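Two molecules stand on the left of the reaction, an aldehyde and an alkene with an amino group on each end of its double bond: `C[CH:2]=O.C/[C:7](N)=[C:3](/C)N>>C[C:2](=O)[C:3](C)(N)[CH:7](C)N`. The class of this step gathers steps that start from two molecules, drawn from a public data set and recomputed alike, in each of which, as here, a carbon-carbon bond forms, a carbon-hydrogen bond forms, a carbon-hydrogen bond breaks and a carbon-carbon double bond becomes a single bond. In the steps of one class the same bonds change and the same ones share an atom; the members have at most 10 non-hydrogen atoms.

The aldehyde is acetaldehyde: its carbonyl carbon C2 bears a methyl group, the oxygen and the hydrogen H2. C3 and C7, the two ends of the double bond of the alkene, each bear one methyl group and one amino group. Neither C3 nor C7 bears a hydrogen. In this step C3-C2 forms, C7-H2 forms, C2-H2 breaks and C7-C3 drops to a single bond. At the saddle point the reacting atoms C2, H2, C7 and C3 form a ring of four atoms. In the product, `C[C:2](=O)[C:3](C)(N)[CH:7](C)N`, C2 is the carbon of a ketone, bearing its methyl group, the oxygen and C3. C3 now bears four non-hydrogen neighbours: its methyl group, its amino group, C2 and C7. C7 bears the former H2 beside its methyl group, its amino group and C3.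

Electronic energies in the gas phase, barriers from the separated molecules; both levels on geometries from B3LYP-D3(BJ)/def2-SVP. From B3LYP/def2-SVP to B3LYP-D3(BJ)/def2-SVP this step's barrier goes from 35.4 kcal/mol to 27.8 kcal/mol: by -7.6 kcal/mol. Among the 86 steps of its class computed alike the median move is -5.7 kcal/mol; between -7.4 kcal/mol and -4.2 kcal/mol lie eight of ten: this step lies under the lower end of that span. For a next step of this class computed alike: add the class's median to the barrier at B3LYP/def2-SVP and allow for 1.7 kcal/mol: in eight of ten or more of these steps the sum lay that near the barrier at B3LYP-D3(BJ)/def2-SVP. This step's own barriers, 35.4 kcal/mol at B3LYP/def2-SVP and 27.8 kcal/mol at B3LYP-D3(BJ)/def2-SVP, differ by 7.6 kcal/mol; with the median added the sum reads 29.7 kcal/mol and misses by 1.9 kcal/mol: outside the allowance. This step belongs to the 86 steps counted.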